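The question is how this step runs along its path, where its transition state lies and what barrier it meets. The step as drawn is `C[Si](C)(C)C/[N:7]=[C:2](\C)[N-:8][N+:6]#[C:9]C>>C[Si](C)(C)C[n:7]1[c:9](C)[n:6][n:8][c:2]1C`.

At the reactant end of the path, `C[C:9]#[N+:6][N-:8]/[C:2](C)=[N:7]/C[Si](C)(C)C` is an open chain. Its atoms N7, C2, N8, N6 and C9 stand in a row. N7 carries the trimethylsilylmethyl group and is drawn with a double bond to C2. C2 carries a methyl group and is joined by a single bond to N8. N8 bears the formal negative charge, and N6, bonded to it, bears the formal positive charge. N6 is drawn with a triple bond to C9, which carries another methyl group. N7 and C9 stand at the two ends of the row, with no bond between them in the reactant.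

In the product `C[c:2]1[n:8][n:6][c:9](C)[n:7]1C[Si](C)(C)C` these two ends are joined: C9-N7 forms, so a ring closes. The product holds a five-membered ring and no formal charges. N8-C2 rises to a double bond, C2-N7 drops to a single bond, and C9-N6 goes from a triple to a double bond. The methyl groups stay on C2 and C9, and the trimethylsilylmethyl group stays on N7, now a ring atom.

As drawn, from left to right, this step is a ring closure of an N-imidoyl nitrile imine to a 4H-1,2,4-triazole.

The new bond C9-N7 is the one to watch along the path. What follows is electronic energy at B3LYP-D3(BJ)/def2-SVP in the gas phase wherever nothing else is named, with each barrier counted from the minimum at the reactant end of the path. The bond orders are of Wiberg's kind, in the IAO basis. Along the path the bonds change in one stage.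

Where does the transition state lie? The transition state lies at 14% of the stretch of the path in which the bonds change. For C9 and N7, at 14% of the stretch of the path in which the bonds change the electronic energy at B3LYP-D3(BJ)/def2-SVP in the gas phase is 4.6 kcal/mol above the minimum at the reactant end of the path, with C9-N7 at 2.48 Å (bond order 0.18).

How high is the barrier at this saddle point? In the calculation the climb comes out as a 4.6 kcal/mol barrier in electronic energy above the minimum at the reactant end of the path at B3LYP-D3(BJ)/def2-SVP in the gas phase. Beside it stands a 3.2 kcal/mol barrier in electronic energy above the minimum at the reactant end of the path at ωB97M-V/def2-TZVP//B3LYP-D3(BJ)/def2-SVP in the gas phase.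

How far has the bond change come at the transition state? Judged by how far the bond change has come at the transition state, 11% (under 40% early, over 60% late), the transition state is early; the per cent of the stretch says where it lies on the way, which is another measure.

Where on the stretch is the new bond half changed? C9-N7 is half changed at 56% of the stretch of the path in which the bonds change.

Then, for C9-N7 once more, at 76% of the stretch of the path in which the bonds change the electronic energy at B3LYP-D3(BJ)/def2-SVP in the gas phase is 19.8 kcal/mol below the minimum at the reactant end of the path, with C9-N7 at 1.74 Å (bond order 0.89).

At 76% of that stretch the path is not yet at its end: the energy there lies 36.8 kcal/mol above the minimum at the product end of the path. The calculation gives a reaction energy of -56.6 kcal/mol in electronic energy between the minima at the two ends of the path at B3LYP-D3(BJ)/def2-SVP in the gas phase. B3LYP-D3(BJ)/def2-SVP puts this step's reaction energy too high: on the same geometries ωB97M-V/def2-TZVP gives -63.7 kcal/mol.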